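`COc1cccc([C@@:1]2(C)[CH:5]=[CH:4][CH2:8][S:7]2(=O)=O)c1`

What becomes of C1-S7, C8-S7, C1-C5, C4-C8 and C5-C4 in `COc1cccc([C@@:1]2(C)[CH:5]=[CH:4][CH2:8][S:7]2(=O)=O)c1>>COc1cccc(/[C:1](C)=[CH:5]\[CH:4]=[CH2:8])c1.O=[S:7]=O`?

As drawn, from left to right, this step is a cheletropic loss of sulfur dioxide from a 3-sulfolene to a diene.

What does the reactant look like? The molecule `COc1cccc([C@@:1]2(C)[CH:5]=[CH:4][CH2:8][S:7]2(=O)=O)c1` holds a five-membered ring, in which S7 is bonded to C1 and C8, C1 to C5, C5 to C4 and C4 to C8. The bond between C5 and C4 is drawn double, and S7 bears two doubly bonded oxygens.

What sits at the carbons of that ring? C1 carries a methyl group and an aryl ring with a methoxy group meta to C1, and it is a stereocentre as drawn. C5 and C4 each carry one hydrogen. C8 is a methylene carbon with two hydrogens.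

Which bonds are lost? C1-S7 breaks. C8-S7 breaks. Both belong to S7, which departs with its two oxygens as the sulfur dioxide molecule `O=S=O`.

What becomes of the four carbons left behind? C1-C5 rises to a double bond. C4-C8 rises to a double bond. C5-C4 drops to a single bond. The open chain C1, C5, C4, C8 is the backbone of the diene `[CH2:8]=[CH:4]/[CH:5]=[C:1](/C)c1cccc(OC)c1`, with C8 as its methylene end. As drawn, the aryl ring and C4 stand cis across C1-C5, and the methyl group stands on the other side.

Nothing was optimised in a solvent model: the gas-phase geometries are kept, and the energy in such a model is computed on them as they are; the zero of every barrier is the reactant at its lowest located minimum; the barriers told here are electronic energies, all at B3LYP-D3(BJ)/def2-SVP.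

This step's barrier stands at 18.5 kcal/mol in the gas phase and at 18.8 kcal/mol in a conductor-like polarizable continuum model of toluene: the change of medium shifts the barrier by +0.3 kcal/mol.

With 494 steps of this class counted, this change of medium moves the barrier by +0.7 kcal/mol in the median; +0.1 kcal/mol to +1.2 kcal/mol covers eight of ten steps; this step is one of the counted; it lies within that span.

Where a further step of this class comes in, the class's rule gives that step's barrier in the conductor-like model of toluene as the one in the gas phase plus 0.7 kcal/mol; the margin on that is 0.6 kcal/mol (so far does the span reach from its median); the margin takes up the spread of the shift: how near a continuum model comes to a real solvent is another matter; the margin of this class is larger than half of its median shift (0.6 kcal/mol against 0.7 kcal/mol): in eight of ten counted steps the barrier shifts the same way, by +0.1 kcal/mol at one end and +1.2 kcal/mol at the other.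

For the step at hand, 18.5 kcal/mol plus 0.7 kcal/mol gives 19.2 kcal/mol; the calculation in the conductor-like model of toluene gives 18.8 kcal/mol, so that 0.4 kcal/mol lies between the two, inside the margin; with nothing added the gap would be 0.3 kcal/mol: on this step the rule does worse than leaving the barrier as it is. On the same geometries the more reliable ωB97M-V/def2-TZVP gives this step a gas-phase barrier of 32.1 kcal/mol.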